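In `C/[C:5](=[CH:2]/[C:8](c1cccc(C#N)c1)=[O:9])[O:1][SiH3:6]>>C[C:5](/[CH:2]=[C:8](/c1cccc(C#N)c1)[O:9][SiH3:6])=[O:1]` the bond to make is O9-Si6 and the bond to break is O1-Si6. As drawn, from left to right, this step is a 1,5-shift of a silyl group between the two oxygens of a silyl enol ether of a 1,3-dicarbonyl compound.

Start with the reactant. Its reacting chain runs C5, C2, C8, with a double bond between C5 and C2 and a single bond between C2 and C8. C5 carries a methyl group and O1, and O1 carries the silyl group, which is Si6 with three hydrogens on it. C2 is the middle carbon of the chain and bears one hydrogen. C8 is a ketone carbon, double-bonded to O9, and its remaining substituent is a benzene ring with a cyano group meta to the point of attachment. Across the C5-C2 double bond as drawn, O1 and C8 stand on the same side, with the methyl group opposite C8. O9 is bonded to C8 alone.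

Si6 keeps its three hydrogens and changes oxygen, from O1 to O9. The carbon skeleton stays intact, and the methyl group and the ring stay on C5 and C8. The rest of the change lies in the bonds of the chain: C8-C2 rises to a double bond, C5-O1 rises to a double bond, O9-C8 drops to a single bond and C2-C5 drops to a single bond.

New in the product are a ketone at C5, with O1 as its oxygen, and a silyloxy group on C8 beside the ring. Across the new double bond, O9 and C5 stand on the same side.

On geometries from B3LYP-D3(BJ)/def2-SVP throughout: electronic energies in the gas phase, with barriers from the reactant at its lowest located minimum. The barrier of this step: 5.4 kcal/mol at M06-2X/def2-TZVP; 4.9 kcal/mol at ωB97M-V/def2-TZVP; the move, -0.5 kcal/mol. That move has a median of -1.3 kcal/mol in its class (96 steps computed alike) and runs from -1.8 kcal/mol to -0.6 kcal/mol in eight of ten: this step lies over the upper end of that span. The barrier at M06-2X/def2-TZVP with the class's median added came within 0.7 kcal/mol of the barrier at ωB97M-V/def2-TZVP in eight of ten or more of these steps: allow for as much on a next step of the class. On this step itself 5.4 kcal/mol with the median added gives 4.1 kcal/mol, 0.8 kcal/mol from the 4.9 kcal/mol at ωB97M-V/def2-TZVP: outside that allowance; with nothing added the two barriers lie 0.5 kcal/mol apart; this step is one of the 96 steps counted.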